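`C[C@:5]1(C2OCCO2)[CH2:3][CH:2]=[N:8]1`

C3-C5 is the one bond that has to break in `C[C@:5]1(C2OCCO2)[CH2:3][CH:2]=[N:8]1>>C/[C:5](C1OCCO1)=[N:8]/[CH:2]=[CH2:3]`. As drawn, from left to right, this step is a four-electron ring opening of a 1-azetine. The drawn reactant holds a four-membered ring. No link between previously unconnected atoms appears; the bonding is reshuffled along the remaining ring atoms. C2-N8 drops to a single bond, N8-C5 rises to a double bond, and C3-C2 rises to a double bond. C5 carries a methyl group and a dioxolane group and bears no hydrogen, whereas C3 bears two hydrogens and C2 bears one. N8 is bonded only to C2 and C5. In the product, C2 and C3 make up a vinyl group on N8, and the open chain keeps both substituents on C5.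

Several questions are open, and for those on bonds and charges, bond orders are Wiberg bond orders in the IAO basis and charges are IAO charges, at B3LYP-D3(BJ)/def2-SVP. How long is C3-C5 at the transition state? How far has its bond order moved there, and how do the other ring bonds stand at that point? Does charge build up on either end of the breaking bond? How high is the barrier, and where does the step end?

The optimised structures place C3-C5 at 1.57 Å at the reactant end of the path and C3-C5 at 2.14 Å at the transition state. For the breaking bond itself, C3-C5 stands at 49% of its change in bond order. This bond carries a bond order of 0.52 for C3-C5. Around the rest of the ring, the same structure has a bond order of 1.58 for C2-N8, a bond order of 1.31 for N8-C5 and a bond order of 1.35 for C3-C2. Between reactant and product, the saddle point is central, and along the path the bonds change in one stage.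

The two ends of the breaking bond come next. The calculation shows C3 with a charge of -0.29 e at the reactant end of the path and C3 with a charge of -0.35 e at the transition state. The opposite end of the bond appears as C5 with a charge of 0.15 e at the reactant end of the path and C5 with a charge of 0.20 e at the transition state.

The energies remain. Unless the sentence names something else, read every energy as free energy (harmonic, 1 atm) at ωB97M-V/def2-TZVP on geometries from B3LYP-D3(BJ)/def2-SVP in the gas phase and every barrier as measured from the minimum at the reactant end of the path. The computed climb to the transition state is a barrier that comes to 33.3 kcal/mol in free energy (harmonic, 1 atm) above the minimum at the reactant end of the path at ωB97M-V/def2-TZVP//B3LYP-D3(BJ)/def2-SVP in the gas phase. How does a surrounding continuum touch this climb? The barrier, counted from the reactant at its lowest located minimum, falls by 1.1 kcal/mol on the way from the gas phase into a conductor-like polarizable continuum model of acetonitrile, at B3LYP-D3(BJ)/def2-SVP, in electronic energy. The barrier, counted from the reactant at its lowest located minimum, moves by 0.3 kcal/mol on the way from the gas phase into the SMD (solvation model based on density) continuum model of acetonitrile, at B3LYP-D3(BJ)/def2-SVP, in electronic energy: the two values count as about the same. The step closes with a reaction energy that comes to -3.5 kcal/mol in free energy (harmonic, 1 atm) between the minima at the two ends of the path at ωB97M-V/def2-TZVP//B3LYP-D3(BJ)/def2-SVP in the gas phase.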